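Student: Can you walk me through this step, `FC(F)(F)c1cccc([C:1]#[N+:4][N-:5][C:7](c2ccccc2)=[O:8])c1>>FC(F)(F)c1cccc(-[c:1]2[o:8][c:7](-c3ccccc3)[n:5][n:4]2)c1`, and tell me what it costs?

Tutor: Gladly, and we begin with the drawing. C1 carries a benzene ring, and that ring has a trifluoromethyl group in the meta position. C1 is triply bonded to N4, which bears a formal plus charge. Its neighbour N5 bears a formal minus charge and is joined to C7. C7 carries a phenyl ring and is double bonded to O8. The chain runs C1, N4, N5, C7, O8, so its two ends are the atoms that have to meet.

As drawn, from left to right, this step is a ring closure of an N-acyl nitrile imine to a 1,3,4-oxadiazole.

The bond that has to form is C1-O8. The drawn product holds a five-membered ring with two nitrogen atoms and one oxygen atom. Now let us put the open questions in plain words. How close are C1 and O8 at the saddle point? How far has their new bond come there? What has happened by then to C1-N4, N5-C7 and C7-O8, the bonds right beside the closure? Does charge move on the two ends as they approach?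

Take the geometry to begin with. The saddle point on this path has a single imaginary frequency of 175i cm-1. The optimised structure there has a C1-O8 distance of 2.31 Å at the transition state, and the path ends with a C1-O8 distance of 1.36 Å at the product end of the path.

For the bonding, one convention is needed: bond orders are Wiberg bond orders in the IAO basis and charges are IAO charges, at B3LYP-D3(BJ)/def2-SVP. The closing bond shows a C1-O8 bond order of 0.21 at the transition state, and C1-O8 has covered 16% of the way to its product bond order. Around it the same structure has a C1-N4 bond order of 2.20, an N5-C7 bond order of 1.19 and a C7-O8 bond order of 1.60. Where does that place the structure along the path? The saddle point is early.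

Next, the charges on the two ends. The calculation has C1 with a charge of 0.10 e at the reactant end of the path, then C1 with a charge of 0.18 e at the transition state. The other end is O8 with a charge of -0.48 e at the reactant end of the path, then O8 with a charge of -0.47 e at the transition state.

That leaves the energy, and how high the climb is. What follows is electronic energy at ωB97M-V/def2-TZVP on geometries from B3LYP-D3(BJ)/def2-SVP in the gas phase wherever nothing else is named, with each barrier counted from the reactant at its lowest located minimum. The ring closure needs a barrier of 4.9 kcal/mol in electronic energy above the reactant at its lowest located minimum at ωB97M-V/def2-TZVP//B3LYP-D3(BJ)/def2-SVP in the gas phase. And where does the step end? It closes with a reaction energy in electronic energy between the separate, relaxed molecules of the two sides at ωB97M-V/def2-TZVP//B3LYP-D3(BJ)/def2-SVP in the gas phase that comes to -42.2 kcal/mol.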